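What sits on the reacting atoms? The reaction as drawn is `Clc1ccc(S[C:5]([O:7][CH2:6][CH:1]=[CH2:9])=[S:3])cc1>>Clc1ccc(S[C:5](=[O:7])[S:3][CH2:9][CH:1]=[CH2:6])cc1`. On the left, C5 carries O7, a double-bonded S3 and a sulfur that bears the chlorophenyl ring. O7 bears the allyl chain, with the methylene C6 on oxygen, then C1, then the terminal C9.

The step drawn here, read from left to right, is a concerted [3,3] rearrangement of an O-allylic thiono compound to the S-allylic thiolo compound.

What has to change? S3-C9 forms and O7-C6 breaks. C5-O7 rises to a double bond and S3-C5 drops to a single bond, while C6-C1 rises to a double bond and C1-C9 drops to a single bond. At the transition state the reacting atoms form a ring of six atoms, in the shape of a boat.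

What could be said before any calculation? From the structures one would expect the rearrangement to run clearly downhill. The forecaster reasoned that a carbon-oxygen double bond would be much stronger than a carbon-sulfur double bond. The aryl thio group and the chlorine should be spectators. The forecaster pictured the thiocarbonyl sulfur as a willing terminus. The breaking carbon-oxygen bond should be weakened by the adjacent thiocarbonyl. The forecaster reasoned that a boat would pay a penalty over a chair through eclipsing across the ring.

A number needs its terms, and here what follows is electronic energy at ωB97M-V/def2-TZVP on geometries from B3LYP-D3(BJ)/def2-SVP in the gas phase wherever nothing else is named, with each barrier counted from the reactant at its lowest located minimum. How high is the climb, then? The calculation gives a barrier of 31.5 kcal/mol in electronic energy above the reactant at its lowest located minimum at ωB97M-V/def2-TZVP//B3LYP-D3(BJ)/def2-SVP in the gas phase. The blind forecast of 30.0 kcal/mol for the barrier in electronic energy above the reactant at its lowest located minimum at ωB97M-V/def2-TZVP//B3LYP-D3(BJ)/def2-SVP in the gas phase came out 1.5 kcal/mol too low, which counts as a hit.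

But is bare electronic energy the right quantity to quote? Zero-point energy is the vibrational energy that a molecule keeps even in its lowest state. Including it leaves a barrier of 30.2 kcal/mol in electronic energy with zero-point energy above the reactant at its lowest located minimum at ωB97M-V/def2-TZVP//B3LYP-D3(BJ)/def2-SVP in the gas phase. Next comes a barrier of 29.9 kcal/mol in enthalpy above the reactant at its lowest located minimum at ωB97M-V/def2-TZVP//B3LYP-D3(BJ)/def2-SVP in the gas phase. The step then shows a barrier of 30.3 kcal/mol in free energy (harmonic, 1 atm) above the reactant at its lowest located minimum at ωB97M-V/def2-TZVP//B3LYP-D3(BJ)/def2-SVP in the gas phase. What of the low modes? Their treatment yields a barrier of 30.4 kcal/mol in free energy (low modes after Grimme, 1 atm) above the reactant at its lowest located minimum at ωB97M-V/def2-TZVP//B3LYP-D3(BJ)/def2-SVP in the gas phase. And the standard state? The saddle point then stands at a barrier of 30.3 kcal/mol in free energy (harmonic, 1 M) above the reactant at its lowest located minimum at ωB97M-V/def2-TZVP//B3LYP-D3(BJ)/def2-SVP in the gas phase. With both changes the step has a barrier of 30.4 kcal/mol in free energy (low modes after Grimme, 1 M) above the reactant at its lowest located minimum at ωB97M-V/def2-TZVP//B3LYP-D3(BJ)/def2-SVP in the gas phase.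

Does the figure depend on the method applied to the same geometries? The barrier in electronic energy above the reactant at its lowest located minimum in the gas phase, always with the saddle point and the minima on both sides as optimised at B3LYP-D3(BJ)/def2-SVP, comes to 26.3 kcal/mol at B3LYP-D3(BJ)/def2-SVP, 24.4 kcal/mol at B3LYP-D3(BJ)/def2-TZVP, 29.4 kcal/mol at PBE0-D3(BJ)/def2-SVP and 31.5 kcal/mol at ωB97M-V/def2-TZVP. Against the geometry's own level, two shifts can be named. In electronic energy in the gas phase, the change from B3LYP-D3(BJ)/def2-SVP to B3LYP-D3(BJ)/def2-TZVP//B3LYP-D3(BJ)/def2-SVP lowers the barrier, counted from the reactant at its lowest located minimum, by 1.9 kcal/mol. In electronic energy in the gas phase, the change from B3LYP-D3(BJ)/def2-SVP to PBE0-D3(BJ)/def2-SVP//B3LYP-D3(BJ)/def2-SVP raises the barrier, counted from the reactant at its lowest located minimum, by 3.1 kcal/mol.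

What does a surrounding medium do? Going from the gas phase to a conductor-like polarizable continuum model of acetonitrile at B3LYP-D3(BJ)/def2-SVP, in electronic energy, lowers the barrier, counted from the reactant at its lowest located minimum, by 1.5 kcal/mol, and going from the gas phase to the SMD (solvation model based on density) continuum model of acetonitrile at B3LYP-D3(BJ)/def2-SVP, in electronic energy, lowers the barrier, counted from the reactant at its lowest located minimum, by 1.7 kcal/mol. Going from the gas phase to a conductor-like polarizable continuum model of toluene at B3LYP-D3(BJ)/def2-SVP, in electronic energy, moves the barrier, counted from the reactant at its lowest located minimum, by 0.8 kcal/mol, which counts as about the same, and going from the gas phase to the SMD (solvation model based on density) continuum model of toluene at B3LYP-D3(BJ)/def2-SVP, in electronic energy, lowers the barrier, counted from the reactant at its lowest located minimum, by 1.1 kcal/mol.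

Where does the step lead? The path ends with a reaction energy in electronic energy between the minima at the two ends of the path at ωB97M-V/def2-TZVP//B3LYP-D3(BJ)/def2-SVP in the gas phase that comes to -14.8 kcal/mol. The geometry's own method gives a reaction energy in electronic energy between the minima at the two ends of the path at B3LYP-D3(BJ)/def2-SVP in the gas phase that comes to -13.9 kcal/mol. The two sides show a reaction energy in electronic energy between the separate, relaxed molecules of the two sides at ωB97M-V/def2-TZVP//B3LYP-D3(BJ)/def2-SVP in the gas phase that comes to -13.6 kcal/mol. The blind forecast of -13.0 kcal/mol for the reaction energy in electronic energy between the separate, relaxed molecules of the two sides at ωB97M-V/def2-TZVP//B3LYP-D3(BJ)/def2-SVP in the gas phase came out 0.6 kcal/mol too high, which counts as a hit.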